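A: Start with the groups. The reactant is `COC/[N:4]=[C:7](\C)[N:1]=[N+:9]=[N-:5]`: a methoxymethyl group stands on the imine nitrogen N4, joined through its methylene carbon, and the imine carbon C7 carries a methyl group and the azide.

B: Which azide nitrogen is bonded to C7?

A: N1. Next along the chain comes N9, drawn with the formal plus charge, and at the end stands N5, drawn with the formal minus charge.

B: What is the product as drawn?

A: It is `COC[n:4]1[c:7](C)[n:1][n:9][n:5]1`, a tetrazole: a five-membered ring of four nitrogens and one carbon, with the methoxymethyl group still on N4 and the methyl group still on C7.

B: Which atoms have to meet to close it?

A: N4 and N5. They are the two ends of the chain N4, C7, N1, N9, N5, and in the reactant nothing joins them. N4-N5 is the one new bond, and no bond of the drawn skeleton breaks.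

B: What happens to the double bond at C7?

A: N4-C7 drops to a single bond. C7-N1 gains double-bond character.

B: And the formal charges?

A: The drawn ring carries none: the charges on N9 and N5 are absent from the product as drawn.

B: How high is the barrier to that closure?

A: Each number in a solvent rests on single points at the gas-phase geometries, in electronic energy at B3LYP-D3(BJ)/def2-SVP, and is set against the gas phase; the barrier is counted from the minimum at the reactant end of the path; up to 0.5 kcal/mol counts as about the same.

B: The step in question is the closure that forms N4-N5.

A: The calculation gives a barrier of 13.0 kcal/mol in the gas phase.

B: The conductor-like model lowers the barrier by 0.6 kcal/mol in acetonitrile and lowers it by 0.3 kcal/mol in toluene: the second counts as about the same as in the gas phase.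

A: SMD lowers the barrier by 1.2 kcal/mol in acetonitrile and lowers it by 0.8 kcal/mol in toluene.

B: For acetonitrile SMD leaves the barrier 0.6 kcal/mol below the conductor-like model's, the larger of the two gaps between the models.

A: Charges are IAO charges.

B: The labelled atoms are the imine nitrogen N4, the imine carbon C7 and the azide nitrogens N1, N9 and N5; at them N4-N5 forms, N4-C7 and N1-N9 drop to single bonds, C7-N1 gains double-bond character and N9-N5 changes its bond order.

A: The labelled atoms bear 0.25 e less charge, whatever its sign, at the transition state than at the reactant end of the path.

B: In every 100 steps computed alike whose labelled atoms bear over 0.10 e less charge, signs aside, at the transition state, acetonitrile in the conductor-like model lowers the barrier in 31, raises it in 33 and leaves it about the same in 36: this step belongs to the 31 with the lower barrier; in SMD acetonitrile lowers this step's barrier.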